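The reaction as drawn is `N#Cc1c(/[CH:5]=[CH:1]/C(=O)O)cnc2ccc(O[C@@H](C)c3c(Cl)c(ccc3Cl)F)cc12.[CH:4]1=[CH:3][CH:8]=[CH:7]C1>>O=C([C@H:1]1[C@@H:5]([C@H:7]2C[C@@H:4]1[CH:3]=[CH:8]2)c1c(c2cc(O[C@H](c3c(Cl)c(ccc3Cl)F)C)ccc2nc1)C#N)O`. In the substrate, C5 and C1 are joined by a double bond. C1 bears a carboxylic acid, and C5 bears a fused ring system holding a ring nitrogen and a cyano group. An ether oxygen links that ring system to a side chain with a methyl group and a halogenated benzene ring. The cyclopentadiene is a ring of five carbons. In it, C7-C8 and C3-C4 are double bonds, C8-C3 is a single bond, and a methylene carbon joins C7 to C4. In the product, C5-C7 is a new bond and C1-C4 is a new bond. C5-C1 becomes single, C7-C8 falls to a single bond, C3-C4 falls to a single bond, and C8-C3 becomes double. The drawing shows a Diels-Alder reaction.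

The forecaster was given the drawings, the changing bonds, the method and the questions, but no number. The forecaster reasoned that the diene should pay little penalty, because its ring locks it in the reactive shape. The forecaster argued that the acid and the electron-poor ring should both act as acceptors on the alkene. That should put the barrier clearly below that of an unactivated alkene. The trans substitution should add some cost. Partial loss of the conjugation of the aryl alkene should offset part of the gain. Contact between the diene and the large aromatic system should help a little. The forecaster weighed these effects and settled on one figure for the barrier.

For the forming bonds, the two acceptors were expected to pull in opposite directions. The forecaster reasoned that the acid should make C5 the more electrophilic end. The forecaster argued that the ring should do the same for C1. That should reduce the difference between the bonds. The ring on C5 should also hinder close approach at that carbon. The forecaster judged that the acid's polarization should win slightly, and that C5-C7 should be a little shorter than C1-C4.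

Energies and coordinates were computed with a neural network potential named OrbMol v2. The potential stands in for ωB97M-V/def2-TZVPD. Energies and geometries both include a correction from a small network trained on like steps at the potential's target DFT level. The scale is gas-phase electronic energy, from the separated molecules. For this step the computation shows a barrier of 11.0 kcal/mol. The blind guess of 14.0 kcal/mol for the barrier turned out 3.0 kcal/mol too high. Beside the barrier stands a reaction energy that comes to -28.5 kcal/mol between the separated, relaxed molecules of the two sides. A single initial conformer stands behind the barrier.

GFN2-xTB gave the Wiberg bond orders and the charges. The new bonds show a C5-C7 bond order of 0.32 at the saddle and a C1-C4 bond order of 0.33. The bonds drawn double in the reactants carry a C5-C1 bond order of 1.40, a C7-C8 bond order of 1.44 and a C3-C4 bond order of 1.44. The bond drawn single in the cyclopentadiene carries a C8-C3 bond order of 1.42. The cyclopentadiene has given up electron density at the saddle point, and the substrate has taken up electron density at the transition state.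

For the new bonds the computation returns C5-C7 measuring 1.57 Å at the end of the path and C1-C4 at 1.57 Å at the path's product end. Set beside these stands C5-C7 at 2.20 Å at the saddle. The guess of 2.20 Å for C5-C7 was right to the printed digit. Next comes C1-C4 at 2.19 Å at the saddle. The forecast of 2.27 Å for C1-C4 was 0.08 Å too long. The carbonyl group on the alkene lies away from the diene (exo), and the other approach is not told here.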